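`Fc1c(F)c(F)c([C:6]([CH:4]=[C:1]=[O:2])=[O:7])c(F)c1F.C1C[C:5](=[O:8])C1>>Fc1c(F)c(F)c([C:6]2=[CH:4][C:1](=[O:2])[O:8][C:5]3(CCC3)[O:7]2)c(F)c1F`

`N#CC[C:6](=[O:7])[CH:4]=[C:1]=[O:2].C1C[C:5](=[O:8])C1>>N#CC[C:6]1=[CH:4][C:1](=[O:2])[O:8][C:5]2(CCC2)[O:7]1`

The two reactions shown share their class: either one, taken from left to right as drawn, is a [4+2] cycloaddition of an alpha-oxoketene with a carbonyl compound to a 1,3-dioxin-4-one.

Both reactions start from the same cyclobutanone, with C5 as its carbonyl carbon and O8 as its oxygen. Both also use the same oxoketene chain: the ketone carbon C6 bearing O7, then C4, then the ketene carbon C1 bearing O2. The left-hand side of each reaction holds two separate molecules, and the right-hand side holds one. That product has a six-membered ring. Its ring atoms are C6, C4, C1, O8, C5 and O7. C5 also stays in the four-membered ring of the ketone, so the two rings share that carbon.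

Two new bonds appear on the right: O7-C5 forms and C1-O8 forms. As drawn, C5-O8 drops to a single bond, O7-C6 drops to a single bond, C4-C1 drops to a single bond, and C6-C4 rises to a double bond.

The one change is the group on C6. In the pentafluorophenyl member, C6 is bonded directly to one carbon of a benzene ring, and the other five ring carbons each carry a fluorine. In the cyanomethyl member, C6 is bonded directly to a methylene carbon, and that carbon carries the cyano group. C6 is itself an atom whose bonds change, so each group sits right on a reacting atom. On the left-hand side that atom is the ketone carbon; on the right-hand side it is the ring carbon double-bonded to C4. The fluorines and the cyano group lie further off.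

Lower means more negative or less positive, and a lower member is named only where the two differ by more than 1.0 kcal/mol; either member's reaction energy is a difference between the separate, relaxed molecules of the two sides: right-hand side less left-hand side; the four numbers rest on the structures optimised at B3LYP-D3(BJ)/def2-SVP; gas phase and electronic energy are common to the four reaction energies.

Taken at B3LYP-D3(BJ)/def2-SVP, the reaction energy is -31.1 kcal/mol in the pentafluorophenyl member's case and -28.3 kcal/mol in the cyanomethyl member's: the pentafluorophenyl member is lower in reaction energy by 2.8 kcal/mol.

At B3LYP-D3(BJ)/def2-TZVP, -23.4 kcal/mol is computed as the reaction energy of the pentafluorophenyl member, -20.9 kcal/mol as that of the cyanomethyl member; the two differ by 2.5 kcal/mol, with the pentafluorophenyl member the lower.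

The difference, the cyanomethyl member's reaction energy less the pentafluorophenyl member's, is itself a reaction energy: that of a formal exchange, the cyanomethyl member's reaction run forwards and the pentafluorophenyl member's run backwards.

The step from B3LYP-D3(BJ)/def2-SVP to B3LYP-D3(BJ)/def2-TZVP changes the reaction energy of the pentafluorophenyl member by +7.7 kcal/mol and that of the cyanomethyl member by +7.4 kcal/mol; the difference between the two changes by 0.3 kcal/mol, from +2.8 kcal/mol to +2.5 kcal/mol.

From 468 reactions of this class 824 pairs were formed and counted: 0.5 kcal/mol is the median size of a difference's change, 7.5 kcal/mol that of a reaction energy's shift; in eight pairs out of ten the change is 1.0 kcal/mol or less; of 551 pairs with a lower member at B3LYP-D3(BJ)/def2-SVP, that member is still the lower at B3LYP-D3(BJ)/def2-TZVP in 502, the other one in none, and the call is too close in 49; that count includes this pair.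

In the case of one more pair from this class, estimate the difference at B3LYP-D3(BJ)/def2-TZVP by the one at B3LYP-D3(BJ)/def2-SVP; eight times out of ten the two lie within 1.0 kcal/mol; in 502 of the 551 ranked pairs the lower member stays the same; for a single reaction energy the median shift is 7.5 kcal/mol, two times the difference's 0.5 kcal/mol or more; agreement between the two settings is counted; the accuracy of either level is a separate matter.

This pair's own difference changes by 0.3 kcal/mol between the two settings, within the rule's 1.0 kcal/mol; at B3LYP-D3(BJ)/def2-SVP as at B3LYP-D3(BJ)/def2-TZVP, the lower reaction energy belongs to the pentafluorophenyl member.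

How often such an estimate holds was counted on some computed cases of the class; for further cases it may hold less often.

With the geometries unchanged, a better level, ωB97M-V/def2-TZVP, gives reaction energies of -29.8 kcal/mol for the pentafluorophenyl member and -27.8 kcal/mol for the cyanomethyl member.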